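`COC(=O)C[C:2](=O)[O:3]/[C:1](C)=[CH:8]\[C:9](C(F)(F)F)=[O:7]`

Start with the groups around the reacting atoms. C1 carries a methyl group, C9 carries a trifluoromethyl group, and C8 between them bears a single hydrogen. C2 is a carbonyl carbon, and it is joined to a methylene group that leads on to a methyl ester. The step as drawn is `COC(=O)C[C:2](=O)[O:3]/[C:1](C)=[CH:8]\[C:9](C(F)(F)F)=[O:7]>>COC(=O)C[C:2](=O)[O:7]/[C:9](C(F)(F)F)=[CH:8]\[C:1](C)=[O:3]`. The step drawn here, read from left to right, is a 1,5-shift of an acyl group between the two oxygens of an enol ester of a 1,3-dicarbonyl compound.

What do you have on the left? O3 links C2 to C1, and C1 is double-bonded to C8. C8 is singly bonded to C9, and C9 is double-bonded to O7, a ketone oxygen. So O3 is the ester oxygen that holds the acyl group, and O7 stands at the other end of the chain O3, C1, C8, C9, O7.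

Which bonds must change? At C2 you need two changes: O7-C2 forms and O3-C2 breaks. Four further bonds change their order along the chain. C9-C8 rises to a double bond, and C1-O3 rises to a double bond. O7-C9 drops to a single bond, and C8-C1 drops to a single bond.

What does C2 keep? It keeps its carbonyl oxygen and its methylene group, and the methyl ester stays as drawn. C8 keeps its hydrogen.

And what is new on the right? The acyl group now stands on O7. C9, with its trifluoromethyl group, is the enol carbon, and C1, with its methyl group, is a ketone carbon with O3 as its carbonyl oxygen. You can see that C1 and C9 carry different groups, so the product is an isomer of the reactant and a different molecule.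

Electronic energies in the gas phase, barriers from the reactant at its lowest located minimum; both levels on geometries from B3LYP-D3(BJ)/def2-SVP. +0.7 kcal/mol: by so much this step's barrier moves from B3LYP-D3(BJ)/def2-SVP, 12.8 kcal/mol, to B3LYP-D3(BJ)/def2-TZVP, 13.5 kcal/mol. Its class, 208 steps computed alike, has a median of -0.1 kcal/mol for that change, with eight of ten from -0.5 kcal/mol to +0.7 kcal/mol: this step lies at the upper edge of that span. A small median move, -0.1 kcal/mol: what counts on a next step of this class computed alike is the allowance, 0.8 kcal/mol around the barrier at B3LYP-D3(BJ)/def2-SVP with the median added: it held in eight of ten or more of these steps. For this step the sum is 12.7 kcal/mol and the barrier at B3LYP-D3(BJ)/def2-TZVP 13.5 kcal/mol: 0.8 kcal/mol apart, within the allowance; without the median added the miss is 0.7 kcal/mol; this step is one of the 208 steps counted.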